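In `[CH:6]#[CH:5].CCC[S:9][OH:3]>>CCC[S@:9]([CH:5]=[CH2:6])=[O:3]`, a propyl chain sits on S9, O3 is the second atom on that sulfur, and H3 sits on O3. The partner is acetylene, a triple bond C6-C5 with one hydrogen on each carbon and no further group on either. The step drawn here, read from left to right, is a syn addition of a sulfenic acid to an alkyne over five centres, giving the vinyl sulfoxide. Two bonds form and one breaks. O3-H3 breaks and H3 goes to C6, where C6-H3 forms. C5-S9 forms at the other alkyne carbon. In the product, C6-C5 is a double bond: C6 is a methylene end carrying the former H3, and C5 bears S9 and one hydrogen. S9 now bears the propyl chain, C5 and O3, with O3 drawn doubly bonded to it, and the drawing gives that sulfur a defined configuration. Both barriers count from the separated molecules, at B3LYP-D3(BJ)/def2-SVP in the gas phase, with geometries and harmonic frequencies of that level; in this class two molecules meet at the saddle point. The energy that vibrations keep at absolute zero, the zero-point energy, differs between starting point and saddle point: that difference is added to the electronic barrier. The correction of -1.0 kcal/mol carries this step's electronic barrier, 7.7 kcal/mol, to the barrier with zero-point energy, 6.7 kcal/mol. -1.3 kcal/mol is the median correction over 338 of the class's steps, and -1.6 kcal/mol to -0.7 kcal/mol holds four in five of them; the step told here lies inside that range. An estimate for a further step of the class: its electronic barrier with 1.3 kcal/mol taken off, give or take 0.6 kcal/mol; at least four counted steps in five bear that out. Checked on this step itself: 6.4 kcal/mol from the rule, 6.7 kcal/mol from the calculation, a distance of 0.3 kcal/mol, inside the margin.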